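Trace the reaction `Fc1ccccc1/[CH:2]=[S+:7]/[O-:5].CS[CH:9]=[CH2:3]>>CS[C@H:9]1[O:5][S:7][C@@H:2](c2ccccc2F)[CH2:3]1` along its path, and state which bonds change, in what sequence and over what barrier.

At the reactant end of the path, every bond is as drawn in the two separate molecules. In `Fc1ccccc1/[CH:2]=[S+:7]/[O-:5]`, C2 carries a benzene ring with a fluorine atom on the neighbouring ring carbon, and C2 is double-bonded to S7. S7 bears the formal positive charge and is joined to O5, which bears the formal negative charge. The chain C2, S7, O5 thus has two terminal atoms, C2 and O5. In `CS[CH:9]=[CH2:3]`, C9 carries the methylthio group and is double-bonded to C3, a methylene end. As drawn, from left to right, this step is a 1,3-dipolar cycloaddition of a sulfine (a thiocarbonyl oxide) to an alkene.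

The drawn product `CS[C@H:9]1[O:5][S:7][C@@H:2](c2ccccc2F)[CH2:3]1` is a five-membered ring. Going round it, one meets S7, C2, C3, C9 and O5, and O5 is bonded back to S7. Reading the two sides against each other gives the bond changes. Two bonds form: C2-C3 and O5-C9. C2-S7 drops to a single bond, and C3-C9 drops to a single bond. The formal charges on S7 and O5 are absent from the drawn product. C2 holds the benzene ring, and C9 holds both O5 and the methylthio group, with C3 as the methylene link between them. The path followed here is the endo one, with the methylthio group as reference group, and the reacting atoms form a ring of five atoms at the transition state.

Energies and bonds need a common footing. Barriers are counted from the complex of the two partners; unless something else is named they are given in electronic energy, in the gas phase, at B3LYP-D3(BJ)/def2-SVP. By bond order is meant the Wiberg bond order in the IAO basis.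

The atoms to watch on the climb are C2 and C3, then O5 and C9. In the calculation, 24% into the stretch of the path in which the bonds change, the electronic energy at B3LYP-D3(BJ)/def2-SVP in the gas phase stands at 9.0 kcal/mol above the complex of the two partners; C2-C3 is 2.24 Å long (bond order 0.28), O5-C9 is 2.59 Å long (0.12).

Where does the transition state lie? The transition state lies at 37% of the stretch of the path in which the bonds change. Judged by how far the bond changes have come, the transition state is early. How high is that barrier? The computed climb comes out as an 11.0 kcal/mol barrier in electronic energy above the complex of the two partners at B3LYP-D3(BJ)/def2-SVP in the gas phase. Beside it stands a 16.4 kcal/mol barrier in electronic energy above the complex of the two partners at ωB97M-V/def2-TZVP//B3LYP-D3(BJ)/def2-SVP in the gas phase.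

Do C2-C3 and O5-C9 change together, or one after the other? Along the path O5-C9 lags behind C2-C3. C2-C3 reaches half of its change at 36% of the stretch of the path in which the bonds change, and O5-C9 reaches half of its change at 69% of that stretch. Along the path the bonds change in one stage.

The bonds to look at here are O5-C9 and C2-C3. On the computed path, 99% into the stretch of the path in which the bonds change, the electronic energy at B3LYP-D3(BJ)/def2-SVP in the gas phase stands at 24.2 kcal/mol below the complex of the two partners; C2-C3 is 1.56 Å long (bond order 0.97), O5-C9 is 1.56 Å long (0.88). The point at 99% of that stretch is not the path's end: its energy stands 7.8 kcal/mol above the minimum at the product end of the path. The step has a reaction energy of -32.0 kcal/mol in electronic energy between the minima at the two ends of the path at B3LYP-D3(BJ)/def2-SVP in the gas phase.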